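`CC(C)[C:6]1=[C:4](C(F)(F)F)[CH2:1][N:9]=[N:2][CH2:5]1`

Student: When these rings lose nitrogen, what changes as the group on C6 is swapped from one member to the next?

Tutor: Start with the groups, since they are the easiest thing to read off a drawing. Two carbons hand over a bond to nitrogen in this reaction, C1 and C5, and each of them carries two hydrogens and nothing else. The substituents stand one atom along the ring. C4, the neighbour of C1, bears a trifluoromethyl group in all four members. C6, the neighbour of C5, bears the group that varies.

Now take one member and read the whole change, here the isopropyl one: `CC(C)[C:6]1=[C:4](C(F)(F)F)[CH2:1][N:9]=[N:2][CH2:5]1>>CC(C)[C:6]([C:4](C(F)(F)F)=[CH2:1])=[CH2:5].[N:9]#[N:2]`. Walk around the ring with your finger. C1 is bonded to N9, N9 is double-bonded to N2, N2 is bonded to C5, C5 is bonded to C6, C6 is double-bonded to C4, and C4 closes the circle back to C1. The drawn molecule is a ring of six atoms, two of them nitrogen.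

Two bonds break in every member, C1-N9 and C5-N2. The two nitrogen atoms leave together as dinitrogen, with a triple bond between them. What stays behind is the open chain `[CH2:5]=[C:6]([C:4](=[CH2:1])C(F)(F)F)C(C)C`, a diene of four carbons in a row. In that chain C1-C4 rises to a double bond, C6-C5 rises to a double bond, and C4-C6 drops to a single bond. No new bond between separate atoms appears anywhere, and the whole event is a ring coming apart.

Keep one detail of the drawing in mind, as it gives the two breaking bonds different surroundings. C1-N9 lies on the side of the trifluoromethyl group. C5-N2 lies on the side of the group that varies. That fixed group and the varied group are also neighbours of each other, on the two carbons of the ring double bond.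

Next, the four groups on C6. The isopropyl member and the propyl member `CCCC1=C(C(F)(F)F)CN=NC1` form one pair by composition: their groups hold carbon and hydrogen alone. They differ in the atom attached to the ring, a carbon with two methyl groups in the isopropyl member and a methylene at the start of an unbranched chain in the propyl member.

The other two members carry oxygen. In the acetoxymethyl member `CC(=O)OC[C:6]1=[C:4](C(F)(F)F)[CH2:1][N:9]=[N:2][CH2:5]1` a methylene stands on C6, that methylene bears an oxygen, and the oxygen leads on to a carbonyl group. In the methoxycarbonyl member `COC(=O)[C:6]1=[C:4](C(F)(F)F)[CH2:1][N:9]=[N:2][CH2:5]1` the carbonyl carbon itself stands on C6, with nothing between it and the ring double bond.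

You can also sort them by the attached atom. The propyl and acetoxymethyl groups both join the ring through a methylene, and the methoxycarbonyl group is the one member whose attached carbon has a double bond to oxygen.

That leaves three questions. How high is the barrier for each member? What do the two breaking bonds look like at the transition state? And which other quantity goes along with the barrier?

For the energies, barriers are counted from the reactant at its lowest located minimum; unless something else is named they are given in electronic energy, in the gas phase, at ωB97M-V/def2-TZVP//B3LYP-D3(BJ)/def2-SVP. Begin with the pair that has the branched group and the carbonyl group on the ring: the barrier in electronic energy above the reactant at its lowest located minimum at ωB97M-V/def2-TZVP//B3LYP-D3(BJ)/def2-SVP in the gas phase for the isopropyl member, 13.6 kcal/mol, is higher than that for the methoxycarbonyl member, 11.2 kcal/mol. The two members joined through a methylene come next: the barrier in electronic energy above the reactant at its lowest located minimum at ωB97M-V/def2-TZVP//B3LYP-D3(BJ)/def2-SVP in the gas phase for the propyl member, 13.5 kcal/mol, and that for the acetoxymethyl member, 12.5 kcal/mol, are about the same. Over all four groups the calculation has a range of 2.4 kcal/mol between the lowest and the highest value of the barrier in electronic energy above the reactant at its lowest located minimum at ωB97M-V/def2-TZVP//B3LYP-D3(BJ)/def2-SVP in the gas phase in the series.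

Now the transition state, and plain distances come to hand easily. Take the bond on the trifluoromethyl side: in rising order of the length of C1-N9 at the transition state: the propyl member, 1.79 Å, and the acetoxymethyl member, 1.80 Å, and the isopropyl member, 1.81 Å, about the same; the methoxycarbonyl member, 1.91 Å. Then take the bond on the side of the varied group: in rising order of the length of C5-N2 at the transition state: the methoxycarbonyl member, 1.76 Å; the acetoxymethyl member, 1.86 Å, and the isopropyl member, 1.88 Å, and the propyl member, 1.89 Å, about the same.

Distances are one measure, and the electrons offer another. The bond orders are of Wiberg's kind, in the IAO basis, at B3LYP-D3(BJ)/def2-SVP. Stay with the bond beside the varied group: in rising order of the share of its change in bond order that C5-N2 has made at the transition state: the methoxycarbonyl member, 35%; the acetoxymethyl member, 41%, and the isopropyl member, 42%, and the propyl member, 42%, about the same. Then cross the ring to the other breaking bond, beginning with the two groups that open this comparison: C1-N9 stands at 39% of its change in bond order at the transition state of the isopropyl member, and C1-N9 stands at 44% of its change in bond order at the transition state of the methoxycarbonyl member. The two methylene-joined members complete the set: C1-N9 stands at 38% of its change in bond order at the transition state of the acetoxymethyl member, and C1-N9 stands at 37% of its change in bond order at the transition state of the propyl member.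

For two members the calculation also sets the pair of bonds side by side: at the transition state of the isopropyl member, C5-N2 and C1-N9 are about equally far along, and C5-N2 and C1-N9 are about equally far along at the transition state of the acetoxymethyl member.

Where does each saddle point stand on the path as a whole? In the calculation, the transition state of the isopropyl member is central, and the transition state of the methoxycarbonyl member is early. For the remaining pair, the transition state of the acetoxymethyl member is early, and the transition state of the propyl member is early.

One quantity remains, and it compares the two ends of the reaction: the ring on one side, the diene and dinitrogen on the other. Here the calculation runs in rising order of the reaction energy in electronic energy between the separate, relaxed molecules of the two sides at ωB97M-V/def2-TZVP//B3LYP-D3(BJ)/def2-SVP in the gas phase: the methoxycarbonyl member, -36.7 kcal/mol, and the acetoxymethyl member, -36.6 kcal/mol, about the same; the isopropyl member, -34.4 kcal/mol, and the propyl member, -34.3 kcal/mol, about the same.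

Does the reaction energy go along with the barrier here?

Among the four members, in every pair that differs in both, the lower barrier in electronic energy above the reactant at its lowest located minimum at ωB97M-V/def2-TZVP//B3LYP-D3(BJ)/def2-SVP in the gas phase goes with the lower reaction energy between the separate, relaxed molecules of the two sides; in one further pair the barrier differs though the reaction energy does not.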